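Bonds to make and break, by atom labels, in `CS[C:8](=[S:4])[O:6][CH2:1][C@@H:7](C)C(C)C>>CS[C:8]([SH:4])=[O:6].CC(C)[C:7](C)=[CH2:1]`: H7-S4 forms, H7-C7 breaks, C1-O6 breaks. As drawn, from left to right, this step is a Chugaev elimination.

On the left stands one molecule, `CS[C:8](=[S:4])[O:6][CH2:1][C@@H:7](C)C(C)C`. S4 is its thione sulfur, double-bonded to C8. O6 is the oxygen on C8, and it is held to the methylene carbon C1 by the bond that breaks. C7 is the carbon next to C1, a stereocentre carrying H7, a methyl group and an isopropyl group.

On the right stand two molecules. One is `CS[C:8](=[O:6])[SH:4]`, in which H7 is a thiol hydrogen on S4 and O6 is a carbonyl oxygen on C8. The other is the alkene `[CH2:1]=[C:7](C)C(C)C`, with C1 as its methylene end and C7 as its substituted end. Cutting C1-O6 separates these two molecules.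

C8-S4 drops to a single bond. O6-C8 rises to a double bond, and so does C7-C1. The stereocentre at C7 is gone in the alkene. At the transition state the reacting atoms form a ring of six atoms: H7, S4, C8, O6, C1 and C7.

For both reaction energies the reactant side's energy is taken off the product side's: a difference between the separate, relaxed molecules of the two sides; the class is one in which one molecule becomes two; a single level serves throughout, B3LYP-D3(BJ)/def2-SVP in the gas phase, for geometries and harmonic frequencies too; free energies are for ideal gases at 298.15 K, each species at 1 atm. The correction of this step is -18.3 kcal/mol: its reaction energy is 12.0 kcal/mol in electronic energy and -6.3 kcal/mol in free energy. The entropy term alone comes to -13.7 kcal/mol: two molecules move and turn freely where one did, and what was vibration is now free motion; zero-point energy and thermal enthalpy make up the other -4.6 kcal/mol of the correction. Leaving the class aside and counting all 8,144 computed steps in which one molecule becomes two, none larger than 24 non-hydrogen atoms, -15.1 kcal/mol is the median correction, and from -17.1 kcal/mol to -13.3 kcal/mol lie four in five; so a step of no known class is estimated by its electronic reaction energy less 15.1 kcal/mol, with 2.0 kcal/mol as the margin. That margin comes from the steps counted, most of which lose a small molecule, and does not hold for every class: many steps that split a molecule take off about 18 kcal/mol. The 152 steps counted for this class have their median correction at -18.1 kcal/mol, and four in five of the corrections lie between -19.3 kcal/mol and -17.2 kcal/mol; the step told here stands inside that range. To estimate the reaction energy in free energy of a further step of this class, take 18.1 kcal/mol off its electronic reaction energy and allow 1.2 kcal/mol, that range's farthest reach from its median; a margin here is on the correction alone, not on the reaction energy's own accuracy. The coarser rule, worked on this step, gives -3.1 kcal/mol where the calculation has -6.3 kcal/mol: 3.2 kcal/mol apart, outside the coarser rule's margin of 2.0 kcal/mol. The class's rule, worked likewise: 12.0 kcal/mol less 18.1 kcal/mol gives -6.1 kcal/mol, 0.2 kcal/mol from the computed -6.3 kcal/mol, inside the class's margin of 1.2 kcal/mol; of the two the class's rule lands nearer.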